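The bonds to be made in `Fc1c(F)c(F)c([C:7]#[N+:6][CH2-:3])c(F)c1F.COC(=O)[C:2]#[N:4]>>COC(=O)[C:2]1=[N:4][CH2:3][N:6]=[C:7]1c1c(F)c(F)c(F)c(F)c1F` are C7-C2 and C3-N4, and no pair of atoms bonded on the left comes apart on the right. The step drawn here, read from left to right, is a 1,3-dipolar cycloaddition of a nitrile ylide to a cyano group.

The ylide is a chain of three atoms, C7, N6 and C3. C7 is triply bonded to N6, which carries the formal positive charge, and C3 is a methylene end with the formal negative charge. C7 also bears a pentafluorophenyl ring, with a fluorine on each of the five ring carbons that are not attached to C7. N6 carries no substituent. The other reactant is methyl cyanoformate. In it, C2 is triply bonded to N4, and the remaining bond of C2 goes to the carbonyl carbon of a methyl ester. N4 is a terminal nitrogen with no substituent.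

The product is a neutral molecule with no formal charges. It holds a five-membered ring of three carbons and two nitrogens. The ring runs through C2, N4, C3, N6 and C7, and C7-C2 is the new bond that joins the carbon bearing the pentafluorophenyl ring to the carbon bearing the ester. The new bond C3-N4 places the methylene carbon C3 between the two ring nitrogens. C2-N4 is a triple bond on the left and a double bond on the right. C7 and N6, triply bonded in the ylide, are doubly bonded in the product.

Both levels are run on one set of geometries, from B3LYP-D3(BJ)/def2-SVP; by reaction energy is meant the difference between the separate, relaxed molecules of the two sides; the comparison is of electronic energies in the gas phase. The reaction energy of this step is -66.5 kcal/mol at B3LYP-D3(BJ)/def2-SVP, -60.7 kcal/mol at B3LYP-D3(BJ)/def2-TZVP; that is a shift of +5.8 kcal/mol. Among the 54 steps counted for this class, the median shift is +6.1 kcal/mol and eight of ten fall between +5.5 kcal/mol and +6.6 kcal/mol; not among those counted, this step lies inside that span. On a further step of the class, its reaction energy at B3LYP-D3(BJ)/def2-SVP plus 6.1 kcal/mol stands for the one at B3LYP-D3(BJ)/def2-TZVP; 0.6 kcal/mol is the margin, as far as that span reaches from the median; the margin tells how well the one level can stand in for the other in this class, not how accurate either is. Worked on this step, -66.5 kcal/mol plus 6.1 kcal/mol makes -60.4 kcal/mol, where B3LYP-D3(BJ)/def2-TZVP gives -60.7 kcal/mol, 0.3 kcal/mol away, inside the margin; taken over unchanged, the value at B3LYP-D3(BJ)/def2-SVP would lie 5.8 kcal/mol from the one at B3LYP-D3(BJ)/def2-TZVP. With the geometries unchanged, a better level, ωB97M-V/def2-TZVP, gives this step a reaction energy of -70.4 kcal/mol.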